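`Fc1cccc([C:4]#[N+:1][O-:5])c1.C[C:9]#[C:2]CO>>C[c:9]1[o:5][n:1][c:4](-c2cccc(F)c2)[c:2]1CO`

`Fc1cccc([C:4]#[N+:1][O-:5])c1.CO[C:2]#[C:9]C>>CO[c:2]1[c:4](-c2cccc(F)c2)[n:1][o:5][c:9]1C`

The two reactions shown share their class: either one, taken from left to right as drawn, is a 1,3-dipolar cycloaddition of a nitrile oxide to an alkyne.

The hydroxymethyl member and the methoxy member start from the same nitrile oxide, `[O-:5][N+:1]#[C:4]c1cccc(F)c1`, in which C4 carries a fluorophenyl group and a triple bond to N1, and N1 is bonded to O5, with a formal positive charge on N1 and a formal negative charge on O5. The second molecule on the left-hand side of each member is an alkyne with the triple bond C2-C9 and a methyl group on C9. The right-hand side of each member is one molecule containing a five-membered ring of C2, C4, N1, O5 and C9. Two bonds are new on the right-hand side: C4-C2 and O5-C9. The triple bonds C4-N1 and C2-C9 of the left-hand side are gone, and both atom pairs are joined by ring bonds on the right-hand side. The formal charges on N1 and O5 are gone as well.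

The one group that is changed stands on C2. In the hydroxymethyl member it is a hydroxymethyl group, attached through its methylene carbon, which separates its oxygen from C2. In the methoxy member it is a methoxy group, whose oxygen is bonded to C2 directly. On both sides of each reaction the group sits on C2, an atom whose bonds change. On the left-hand side C2 is an alkyne carbon, and on the right-hand side it is a ring carbon between C4 and C9.

Two reaction energies within 1.0 kcal/mol of each other are too close to call; otherwise the more negative one is named as the lower; the four reaction energies are electronic energies, computed at B3LYP-D3(BJ)/def2-SVP; the structures of reactants and products were optimised once, in the gas phase, and both media use them; a reaction energy is, for both members, the difference between the separate, relaxed molecules of the two sides, left-hand side subtracted from right-hand side. The reaction energies in the gas phase are -83.3 kcal/mol (the hydroxymethyl member) and -85.2 kcal/mol (the methoxy member): the methoxy member is lower in reaction energy by 1.9 kcal/mol. The hydroxymethyl member has a reaction energy of -82.6 kcal/mol in a conductor-like polarizable continuum model of toluene, the methoxy member one of -84.2 kcal/mol; the two differ by 1.6 kcal/mol, with the methoxy member the lower. On paper, the methoxy member's reaction forwards and the hydroxymethyl member's backwards add up to an exchange, whose energy is the methoxy member's reaction energy less the hydroxymethyl member's. Between the gas phase and the conductor-like model of toluene the shifts in reaction energy are +0.7 kcal/mol for the hydroxymethyl member, +1.0 kcal/mol for the methoxy member; the difference between the two changes by 0.3 kcal/mol, from -1.9 kcal/mol to -1.6 kcal/mol. The count for this class covers 245 pairs built from 172 reactions: this change of medium shifts a reaction energy by 1.2 kcal/mol and the difference within a pair by 0.2 kcal/mol, median sizes; in eight pairs out of ten the difference changes by at most 0.4 kcal/mol; of 156 pairs with a lower member in the gas phase, that member is still the lower in the conductor-like model of toluene in 147, the other one in none, and the call is too close in 9; this pair was itself counted for the class. Looking ahead to the next pair of this class, the difference in the gas phase is kept as the estimate in the conductor-like model of toluene, with 0.4 kcal/mol either way covering eight cases out of ten; of the 156 ranked pairs the ranking survives in 147; one reaction energy alone shifts by 1.2 kcal/mol in the median, at least double the 0.2 kcal/mol of a difference; the 0.4 kcal/mol reflects how the differences scatter, not how accurate the continuum model is. Carried over unchanged, this pair's difference would be off by 0.3 kcal/mol, within the 0.4 kcal/mol allowed; the methoxy member stays the lower member, in the gas phase and in the conductor-like model of toluene.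

How often such an estimate holds was counted on some computed cases of the class; for further cases it may hold less often.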